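Let us begin with what is drawn on the board. In `C[Si](C)(C)[N:5]=[N+:9]=[N-:3]` the trimethylsilyl group sits on N5, N9 is the central nitrogen, and N3 is the terminal one, carrying no substituent at all. In `CC(=O)O[CH:2]=[CH2:6]` the acetate oxygen sits on C2, and C6 is a methylene end carrying two hydrogens. Each molecule brings two different ends to the meeting. The nitrogen ends N5 and N3 have to reach the two carbons, and there are two ways of pairing them.

Let us write both pairings out. On the path we call substituted carbon at terminal nitrogen, N5-C6 forms and N3-C2 forms: `C[Si](C)(C)[N:5]=[N+:9]=[N-:3].CC(=O)O[CH:2]=[CH2:6]>>CC(=O)O[C@@H:2]1[N:3]=[N:9][N:5]([Si](C)(C)C)[CH2:6]1`. On the path we call substituted carbon at substituted nitrogen, N5-C2 forms and N3-C6 forms: `C[Si](C)(C)[N:5]=[N+:9]=[N-:3].CC(=O)O[CH:2]=[CH2:6]>>CC(=O)O[C@@H:2]1[N:5]([Si](C)(C)C)[N:9]=[N:3][CH2:6]1`. In both, C2-C6 drops to a single bond, N5-N9 drops to a single bond, and a five-membered ring closes. In `CC(=O)O[C@H:2]1[CH2:6][N:5]([Si](C)(C)C)[N:9]=[N:3]1` the silyl-bearing nitrogen N5 is bonded to C6, and in `CC(=O)O[C@H:2]1[CH2:6][N:3]=[N:9][N:5]1[Si](C)(C)C` it is bonded to C2.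

That leaves several things open. At each transition state, how far have the two new bonds come? Are they level with each other, or is one in front? How high is each barrier? And what is the reaction energy of each ring closure?

A word on the measure before we follow either path: bond orders are Wiberg bond orders in the IAO basis, at B3LYP-D3(BJ)/def2-SVP.

We take the substituted carbon at terminal nitrogen path to its saddle point, where the reacting atoms form a ring of five atoms. The two new bonds here are N5-C6, joining the silyl-bearing nitrogen to the methylene end, and N3-C2, joining the terminal nitrogen to the acetate-bearing carbon. In the calculation, N5-C6 has covered 41% of the way to its product bond order at the transition state of the substituted carbon at terminal nitrogen path, and N3-C2 has covered 38% of the way to its product bond order.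

Now the other pairing, which also has a ring of five reacting atoms at its transition state. Here the silyl-bearing nitrogen meets the acetate-bearing carbon, and the terminal nitrogen meets the methylene end. In the optimised structure, N5-C2 has covered 35% of the way to its product bond order at the transition state of the substituted carbon at substituted nitrogen path, and N3-C6 has covered 43% of the way to its product bond order.

With both saddle points in view, we can ask for their heights. Energies are given in electronic energy at ωB97M-V/def2-TZVP//B3LYP-D3(BJ)/def2-SVP in the gas phase, unless something else is named, and a barrier is counted from the separated molecules. Set the two paths side by side: from the substituted carbon at substituted nitrogen path to the substituted carbon at terminal nitrogen path the barrier in electronic energy above the separated molecules at ωB97M-V/def2-TZVP//B3LYP-D3(BJ)/def2-SVP in the gas phase goes up by 3.4 kcal/mol, from 20.4 kcal/mol to 23.8 kcal/mol. The substituted carbon at substituted nitrogen path is favoured over the substituted carbon at terminal nitrogen path, of the paths computed.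

What about the ring closures themselves? Here the reaction energy in electronic energy between the separate, relaxed molecules of the two sides at ωB97M-V/def2-TZVP//B3LYP-D3(BJ)/def2-SVP in the gas phase on the substituted carbon at substituted nitrogen path, -30.0 kcal/mol, is lower than that on the substituted carbon at terminal nitrogen path, -24.5 kcal/mol.

Back to the saddle points, one question at a time. Where on the way from the starting molecules do they stand? The transition state is early in both paths. How much of the bond change has happened at each? The mean share of their change in bond order that the two forming bonds have made at the transition state of the substituted carbon at substituted nitrogen path, 39%, and that at the transition state of the substituted carbon at terminal nitrogen path, 40%, are about the same. How evenly do the two new bonds move on each path? The synchronicity at the transition state of the substituted carbon at terminal nitrogen path, 0.97, is larger than that at the transition state of the substituted carbon at substituted nitrogen path, 0.90. Within one path, the pair of new bonds can be compared directly: N5-C6 and N3-C2 are about equally far along at the transition state of the substituted carbon at terminal nitrogen path.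

We close with the barriers from the geometry calculation: the barrier in electronic energy above the separated molecules at B3LYP-D3(BJ)/def2-SVP in the gas phase on the substituted carbon at terminal nitrogen path, 17.3 kcal/mol, is higher than that on the substituted carbon at substituted nitrogen path, 13.9 kcal/mol.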